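`[H]/N=[CH:8]\[C@H:7](O)[C:4](N)=[O:6]`

Bonds to make and break, read off the drawing: C8-O6 and C7-C8, in `[H]/N=[CH:8]\[C@H:7](O)[C:4](N)=[O:6]>>[H]/N=[CH:8]\[O:6]/[C:4](N)=[CH:7]\O`. In this step a carbon-oxygen bond forms, a carbon-carbon bond breaks, a carbon-carbon single bond becomes a double bond and a carbon-oxygen double bond becomes a single bond; the steps of its class, steps that start from one molecule, taken from two public data sets and computed anew, all share this pattern of bonds between the same elements. The class takes in which changing bonds share an atom and leaves out all else in a structure; in size the members go up to 10 non-hydrogen atoms.

Now this particular molecule. The reactant is a neutral, open-chain primary amide on a backbone of three carbons. C4 is the amide carbon: it bears the amino group and a double bond to O6. C7, its neighbour, is a stereocentre carrying a hydroxyl group and one hydrogen. C8 is an imine carbon, tied to C7 by a single bond; it bears one hydrogen and a double bond to a nitrogen that has a hydrogen of its own. The step takes one molecule to an isomer. C8 changes partner: C8-O6 forms and C7-C8 breaks. Between the old and new partners of C8, C7-C4 rises to a double bond and C4-O6 drops to a single bond. At the saddle point, C8, C7, C4 and O6 make up a ring of four atoms. In the product, O6 bridges C4 and C8, and the new double bond gives an enol: C7 now bears its hydroxyl group and hydrogen as a flat alkene carbon, its stereocentre gone, and C4 bears the amino group and O6.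

Measured from the minimum at the reactant end of the path, the two barriers share one level, B3LYP-D3(BJ)/def2-SVP in the gas phase, which also gave geometries and harmonic frequencies; in this class one molecule passes through the saddle point. The zero-point energy is the vibrational energy left at absolute zero; the saddle point's share less the starting point's is added to the electronic barrier. For this step the calculation gives 76.6 kcal/mol in electronic energy and 74.1 kcal/mol with zero-point energy: its correction is -2.5 kcal/mol. Four in five of 244 counted steps of the class show a correction from -3.3 kcal/mol to -1.3 kcal/mol, median -2.4 kcal/mol; this step's correction lies inside that range. On a further step of the class take 2.4 kcal/mol off the electronic barrier and keep a margin of 1.1 kcal/mol: that held in at least four of five counted steps. What the median correction gives here, 74.2 kcal/mol, misses the computed 74.1 kcal/mol by 0.1 kcal/mol: inside the margin.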